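I start with the groups. In `CC(=O)O[C:2]([CH:7]=[CH2:9])=[CH2:3]` the acetoxy group sits on C2, an inner carbon of the four-carbon chain C3, C2, C7, C9. C3 and C9 are the two methylene ends. In `N#C/[CH:5]=[CH:1]/Cl` the chlorine sits on C1 and the cyano group on C5, across the double bond from each other.

Now the bonds. C9-C5 forms. C3-C1 forms. That joins both ends of one molecule to both alkene carbons of the other, so a ring closes. C9-C7 drops to a single bond. C2-C3 drops to a single bond. C5-C1 drops to a single bond. C7-C2 rises to a double bond. The product `CC(=O)OC1=CC[C@@H](C#N)[C@H](Cl)C1` is a cyclohexene, with chlorine and cyano on neighbouring ring carbons.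

At the saddle point the reacting atoms form a ring of six, and the approach is exo. I take that geometry as fixed, with the minima on both sides optimised the same way.

How high is the barrier? Before any value I fix the convention: energies are given in electronic energy at B3LYP-D3(BJ)/def2-SVP in the gas phase, unless something else is named, and a barrier is counted from the separated molecules. The computed saddle point stands at a barrier of 12.5 kcal/mol in electronic energy above the separated molecules at B3LYP-D3(BJ)/def2-SVP in the gas phase. The product side comes with a reaction energy of -48.3 kcal/mol in electronic energy between the separate, relaxed molecules of the two sides at B3LYP-D3(BJ)/def2-SVP in the gas phase.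

What does the same barrier come to at the other levels? I keep the name B3LYP-D3(BJ) and change the basis set. A single point yields a barrier of 16.1 kcal/mol in electronic energy above the separated molecules at B3LYP-D3(BJ)/def2-TZVP//B3LYP-D3(BJ)/def2-SVP in the gas phase. As a shift, in electronic energy in the gas phase, the change from B3LYP-D3(BJ)/def2-SVP to B3LYP-D3(BJ)/def2-TZVP//B3LYP-D3(BJ)/def2-SVP raises the barrier, counted from the separated molecules, by 3.6 kcal/mol.

Next the PBE0-D3(BJ) pair. With the geometry's own basis set I find a barrier of 10.7 kcal/mol in electronic energy above the separated molecules at PBE0-D3(BJ)/def2-SVP//B3LYP-D3(BJ)/def2-SVP in the gas phase. Here in electronic energy in the gas phase, the change from B3LYP-D3(BJ)/def2-SVP to PBE0-D3(BJ)/def2-SVP//B3LYP-D3(BJ)/def2-SVP lowers the barrier, counted from the separated molecules, by 1.8 kcal/mol. Its other basis set brings a barrier of 13.5 kcal/mol in electronic energy above the separated molecules at PBE0-D3(BJ)/def2-TZVP//B3LYP-D3(BJ)/def2-SVP in the gas phase.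

One level remains. It puts the saddle point at a barrier of 16.4 kcal/mol in electronic energy above the separated molecules at M06-2X/6-311+G(d,p)//B3LYP-D3(BJ)/def2-SVP in the gas phase. For this one, in electronic energy in the gas phase, the change from B3LYP-D3(BJ)/def2-SVP to M06-2X/6-311+G(d,p)//B3LYP-D3(BJ)/def2-SVP raises the barrier, counted from the separated molecules, by 3.9 kcal/mol.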